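The problem as it is set: the reactant `[H]/N=C(\OC)C(N)C=C` breaks up in one step into `N=C=CN` and `C=COC`, written with labels as `[H]/N=[C:4](\[O:6]C)[CH:3](N)[CH:8]=C>>N=[C:4]=[CH:3]N.C=[CH:8][O:6]C`. How high is the barrier, and which of the two breaking bonds, C3-C8 or C4-O6, is further along at the transition state? On the convention of the answer: barriers are counted from the reactant as the data set optimised it on its own; unless something else is named they are given in electronic energy, in the gas phase, at B3LYP-D3/TZVP. The energies are the RGD1 data set's own, at B3LYP-D3/TZVP; the set assigned the saddle point to this reaction with a trained classifier and reports no path followed from it at a DFT level; bond orders and charges are ours, at B3LYP-D3(BJ)/def2-SVP on the data set's geometries.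

The solution begins with the drawn structures. In the reactant, C4 carries the imine nitrogen and the methoxy oxygen O6, and it is bonded to C3. C3 carries the amino group and the vinyl carbon C8. In the products, O6 is bonded to C8, and C3 and C4 remain joined in the fragment that keeps both nitrogen atoms. So C8-O6 forms, C3-C8 breaks and C4-O6 breaks, while C3-C4 rises to a double bond. The four atoms C3, C4, O6 and C8 make up a ring of four at the transition state. The methoxy group stands on C4 in the reactant and on C8 in the product.

What does such a ring cost? The forecaster reasoned that a cyclic transition state of four atoms should be costly in itself. It reasoned that the amino group on C3 and the methoxy oxygen would spread some charge over the ring, and that this should take something off the cost. The calculation gives a 99.0 kcal/mol barrier in electronic energy at B3LYP-D3/TZVP in the gas phase (above the reactant as the data set optimised it on its own). On the height of the barrier, the blind forecast of 55.0 kcal/mol for the barrier in electronic energy at B3LYP-D3/TZVP in the gas phase (above the reactant as the data set optimised it on its own) came out 44.0 kcal/mol too low. The two product molecules give a reaction energy of 40.3 kcal/mol in electronic energy at B3LYP-D3/TZVP in the gas phase (between the molecules of the two sides, each as the data set optimised it on its own). For the back reaction the calculation gives a reverse barrier of 58.7 kcal/mol in electronic energy at B3LYP-D3/TZVP in the gas phase (above the separate products, each as the data set optimised it on its own).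

The next question is the shape of the ring at the saddle point. The forecaster thought that the carbon-carbon cleavage would be the hardest part, so that this bond should be strongly stretched. The forecaster pictured the oxygen bridging its two carbon partners almost evenly, and it reasoned that the new bond should still be long. The calculated saddle point shows lengths of 1.61 Å for C8-O6 and 2.18 Å for C3-C8 and 1.53 Å for C4-O6 at the transition state. For the bond that forms, the forecast of 1.95 Å for C8-O6 came out 0.34 Å too long. For the carbon-carbon bond, the forecast of 2.15 Å for C3-C8 came out 0.03 Å too short, which counts as a hit.

Lengths of different kinds of bond do not compare directly, and the second part of the problem is put in terms of bond order. Here by bond order is meant the Wiberg bond order in the IAO basis, by charge the IAO charge, at B3LYP-D3(BJ)/def2-SVP on the data set's geometries. On how far each breaking bond has come: C3-C8 has made 65% of its change in bond order at the transition state, and C4-O6 has made 31% of its change in bond order. For the bond that forms, C8-O6 has made 59% of its change in bond order. In absolute terms, the bond order of C3-C8 at the transition state, 0.35, is smaller than that of C4-O6, 0.71. The bond that stays in the ring throughout has a C3-C4 bond order of 1.24 at the transition state. As to the spread of charge in the ring, the calculation puts 0.27 e on C4 and -0.22 e on O6. Over the whole ring, on average the three forming and breaking bonds stand at 52% of their change in bond order, and this is a central transition state.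

The answer: a barrier of 99.0 kcal/mol in electronic energy at B3LYP-D3/TZVP in the gas phase (above the reactant as the data set optimised it on its own); C3-C8 further along than C4-O6 at the transition state.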